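How high is the barrier of this step, when one saddle point can be quoted as several different numbers?

Let us take that slowly, and start with the drawing: `c1ccc(C[C:7]([CH2:8][CH2:6][CH:4]=[CH2:2])=[CH2:1])cc1>>c1ccc(C[C:7](=[CH2:8])[CH2:1][CH2:2][CH:4]=[CH2:6])cc1`. A benzyl group sits on C7, which carries a double bond to C1 and a single bond to C8. From C8 the chain runs on through C6 to C4, and C4 carries a double bond to C2. As drawn, the C2-C1 bond forms and C6-C8 breaks. C4-C6 and C8-C7 each rise to a double bond, while C2-C4 and C7-C1 each drop to a single bond.

As drawn, from left to right, this step is a Cope rearrangement. The molecules on the two sides of this step are the same, though atoms have changed places: the step is degenerate.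

Before we touch any number, let us follow a forecaster who reasoned from the structures alone. The forecaster reasoned that the phenyl ring should act mostly as an alkyl group, since it would stay out of conjugation with the reacting atoms. The forecaster argued that C7 would gain some radical-like character at the transition state, and that the saturated carbon on it should stabilize that character slightly. From this it expected a barrier slightly below that of the bare parent diene. For the energy of the step, the forecaster pictured the product leaving the path in a folded conformer. That conformer should lie above an extended reactant chain at its lowest located minimum.

Now to your question. In the calculation, the reacting atoms at the saddle point form a ring of six atoms, a chair. From here on, energies are given in electronic energy at ωB97M-V/def2-TZVP//B3LYP-D3(BJ)/def2-SVP in the gas phase and a barrier is counted from the reactant at its lowest located minimum, unless something else is named. The calculation assigns this saddle point a barrier of 39.1 kcal/mol above the reactant at its lowest located minimum, in electronic energy at ωB97M-V/def2-TZVP//B3LYP-D3(BJ)/def2-SVP in the gas phase. The blind forecast of 33.0 kcal/mol for the barrier in electronic energy above the reactant at its lowest located minimum at ωB97M-V/def2-TZVP//B3LYP-D3(BJ)/def2-SVP in the gas phase turned out 6.1 kcal/mol too low.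

That is one number, and we can now go from one kind of energy to the next. Zero-point energy is the energy of vibration that every molecule keeps even in its lowest state. With that term in place, the count comes to a barrier of 38.3 kcal/mol above the reactant at its lowest located minimum, in electronic energy with zero-point energy at ωB97M-V/def2-TZVP//B3LYP-D3(BJ)/def2-SVP in the gas phase. Enthalpy is the next kind, with a barrier of 37.6 kcal/mol above the reactant at its lowest located minimum, in enthalpy at ωB97M-V/def2-TZVP//B3LYP-D3(BJ)/def2-SVP in the gas phase. Then comes free energy, with a barrier of 39.5 kcal/mol above the reactant at its lowest located minimum, in free energy (harmonic, 1 atm) at ωB97M-V/def2-TZVP//B3LYP-D3(BJ)/def2-SVP in the gas phase. A different treatment of the low modes leads to a barrier of 39.1 kcal/mol above the reactant at its lowest located minimum, in free energy (low modes after Grimme, 1 atm) at ωB97M-V/def2-TZVP//B3LYP-D3(BJ)/def2-SVP in the gas phase. The standard state remains: for the harmonic treatment we have a barrier of 39.5 kcal/mol above the reactant at its lowest located minimum, in free energy (harmonic, 1 M) at ωB97M-V/def2-TZVP//B3LYP-D3(BJ)/def2-SVP in the gas phase, and for the low modes a barrier of 39.1 kcal/mol above the reactant at its lowest located minimum, in free energy (low modes after Grimme, 1 M) at ωB97M-V/def2-TZVP//B3LYP-D3(BJ)/def2-SVP in the gas phase.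

There remains the question of where the count starts. The minimum at the reactant end of the path is a starting point of its own, and from there the calculation has a barrier of 39.1 kcal/mol above the minimum at the reactant end of the path, in electronic energy at ωB97M-V/def2-TZVP//B3LYP-D3(BJ)/def2-SVP in the gas phase.

Finally, let us see where the step leads. The path ends with a reaction energy of 0.0 kcal/mol between the minima at the two ends of the path, in electronic energy at B3LYP-D3(BJ)/def2-SVP in the gas phase. It also carries a reaction energy of 0.0 kcal/mol between the minima at the two ends of the path, in electronic energy at ωB97M-V/def2-TZVP//B3LYP-D3(BJ)/def2-SVP in the gas phase. The step shows a reaction energy of 0.0 kcal/mol between the reactant and the product, each at its lowest located minimum, in electronic energy at ωB97M-V/def2-TZVP//B3LYP-D3(BJ)/def2-SVP in the gas phase. The blind forecast of 1.5 kcal/mol for the reaction energy in electronic energy between the reactant and the product, each at its lowest located minimum at ωB97M-V/def2-TZVP//B3LYP-D3(BJ)/def2-SVP in the gas phase turned out 1.5 kcal/mol too high, which counts as a hit.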